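Here is today's step, and read it with me from left to right: `C[C@@H:5](c1ccoc1)[OH:7].COC[N:9]=[CH2:4]>>C[C:5](c1ccoc1)=[O:7].COC[NH:9][CH3:4]`. As drawn, from left to right, this step is an uncatalysed transfer of two hydrogens from an alcohol to an imine. What strikes you at first sight? The forecaster thought that both hydrogens would leave the alcohol at once and reach the imine in a single move. Partner A is `C[C@H:5]([OH:7])c1ccoc1`, which bears H5, C5, H7 and O7, and partner B is `[CH2:4]=[N:9]COC`, which bears C4 and N9.

Now read the drawing with me. C5 bears H5, O7, a methyl group and a furan ring, and O7 bears H7. In partner B, C4 is a bare methylene end, double-bonded to N9, and N9 carries the methoxymethyl group. Which bonds must change? H5-C4 and H7-N9 form, while H5-C5 and O7-H7 break. In the same step C5-O7 rises to a double bond and C4-N9 drops to a single bond. You end with a ketone on one side and a secondary amine on the other.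

What can you say from this alone, with no computer at hand? The forecaster reasoned that nothing on either partner was strongly activating. It expected a barrier in the range typical of such steps. The forecaster judged the transfer of hydride to carbon to be the more demanding component, so H5 should stand roughly midway between C5 and C4. It reasoned that the proton transfer would lag somewhat, with O7-H7 stretched only moderately. Both transfers should be partly developed at the top of the path, and the forecaster concluded that the transition state would be central.

Now for the calculation. What does it locate? It locates a saddle point with a single imaginary frequency of 1421i cm-1. The path has a single stage.

What do the distances look like? Start with H5 on C5: the alcohol has an H5-C5 distance of 1.11 Å at the reactant end of the path, and the saddle point has an H5-C5 distance of 1.28 Å at the transition state. Next comes the contact between H5 and its new carbon, where the optimised structure has an H5-C4 distance of 1.49 Å. The forecast of 1.45 Å for H5-C4 came out 0.04 Å too short, which counts as a hit.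

And H7? In the alcohol you begin from an O7-H7 distance of 0.98 Å at the reactant end of the path, and the saddle point carries an O7-H7 distance of 1.25 Å at the transition state. The forecast of 1.15 Å for O7-H7 came out 0.10 Å too short, which counts as a hit. On the nitrogen side the same hydrogen gives an H7-N9 distance of 1.21 Å. The amine ends with an H7-N9 distance of 1.02 Å at the product end of the path.

Which bonds stretch in the imaginary mode? Of the stretching of the four forming and breaking bonds in the imaginary mode, O7-H7 makes up 40%, and of the stretching of the four forming and breaking bonds in the imaginary mode, H7-N9 makes up 31%. For the hydrogen on carbon, of the stretching of the four forming and breaking bonds in the imaginary mode, H5-C5 makes up 14%, and of the stretching of the four forming and breaking bonds in the imaginary mode, H5-C4 makes up 15%.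

Now the energy. How high is the climb, and where does the step end? Unless something else is named, an energy here is an electronic energy with zero-point energy at ωB97X-D/def2-SVP on geometries from B3LYP-D3(BJ)/def2-SVP in the gas phase and a barrier is counted from the separated molecules. For the overall balance the calculation has a reaction energy that comes to -18.2 kcal/mol between the separate, relaxed molecules of the two sides, in electronic energy with zero-point energy at ωB97X-D/def2-SVP//B3LYP-D3(BJ)/def2-SVP in the gas phase. Next, the climb itself. With the saddle point and the minima on both sides kept as optimised at B3LYP-D3(BJ)/def2-SVP, the barrier in electronic energy with zero-point energy above the separated molecules in the gas phase comes to 13.3 kcal/mol at B3LYP-D3(BJ)/def2-SVP, 15.1 kcal/mol at B3LYP-D3(BJ)/6-31G(d), 18.3 kcal/mol at B3LYP-D3(BJ)/def2-TZVP, 15.6 kcal/mol at PBE0-D3(BJ)/def2-TZVP and 17.2 kcal/mol at ωB97X-D/def2-SVP. The blind forecast of 30.0 kcal/mol for the barrier in electronic energy with zero-point energy above the separated molecules at ωB97X-D/def2-SVP//B3LYP-D3(BJ)/def2-SVP in the gas phase came out 12.8 kcal/mol too high.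

What does each molecule pay on the way up? Take the partners one at a time. The electronic distortion energy of partner A at B3LYP-D3(BJ)/def2-SVP in the gas phase, 46.4 kcal/mol, is larger than that of partner B, 10.0 kcal/mol. The contact between them brings an electronic interaction energy of -40.4 kcal/mol between the two distorted partners at the transition state at B3LYP-D3(BJ)/def2-SVP in the gas phase.

Last question: how far have the bonds come at the top of the path? By bond order is meant the Wiberg bond order in the IAO basis, by charge the IAO charge, at B3LYP-D3(BJ)/def2-SVP. Look at H5 in flight. H5-C5 stands at 39% of its change in bond order at the transition state, and H5-C4 stands at 37% of its change in bond order. At the transition state, H5-C5 and H5-C4 are about equally far along. Now look at H7. O7-H7 stands at 52% of its change in bond order at the transition state, and H7-N9 stands at 51% of its change in bond order. O7-H7 and H7-N9 are about equally far along at the transition state. By these bond orders H7 is further along than H5, so the forecast that the proton transfer would lag does not hold. The heavy atoms carry numbers of their own, a C5-O7 bond order of 1.23 at the transition state and a C4-N9 bond order of 1.45. What about charge moving across? Partner A has given up 0.03 e of charge at the transition state, and partner B has taken up 0.03 e of charge at the transition state. Over the whole set of bonds the saddle point has a synchronicity of 0.90 at the transition state, and the four forming and breaking bonds have made 45% of their change in bond order on average at the transition state. The blind forecast that the transition state would be central holds: the transition state is central.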